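`C[B@H-:6](c1cccc([N+](=O)[O-])c1)[N+:4](C)=[CH2:2]`

In the reactant, boron B6 carries four substituents: a methyl group, a nitrophenyl ring, the hydrogen H6 and the nitrogen N4. The ring bears its nitro group meta to the carbon bonded to boron. N4 carries a methyl group and the methylene end C2, which is joined to it by a double bond. Boron is drawn with a negative formal charge and nitrogen with a positive one. The reaction as drawn is `C[B@H-:6](c1cccc([N+](=O)[O-])c1)[N+:4](C)=[CH2:2]>>C[B:6](c1cccc([N+](=O)[O-])c1)[N:4](C)[CH3:2]`. On the right-hand side the former H6 is bonded to C2, N4 carries two methyl groups, boron has three substituents, and neither atom bears a formal charge. The bond H6-C2 forms and B6-H6 breaks, while C2-N4 drops to a single bond. B6 and C2 are both bonded to N4, so H6 moves between two neighbours of one nitrogen atom.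

As drawn, from left to right, this step is a hydride shift from boron to carbon in the Lewis adduct of a borane and an imine. The step starts from the Lewis adduct of the borane and the imine, and the B-N bond stays; the saddle point and the path are computed here for that adduct alone, in the gas phase.

How high does the saddle point of this step lie, from which minimum is that height counted, and how does the number vary with the level of theory? The setting, unless another is named: electronic energy, ωB97M-V/def2-TZVP//B3LYP-D3(BJ)/def2-SVP, the gas phase, with a barrier measured from the reactant at its lowest located minimum. For this step the calculation gives a barrier of 30.4 kcal/mol above the reactant at its lowest located minimum, in electronic energy at ωB97M-V/def2-TZVP//B3LYP-D3(BJ)/def2-SVP in the gas phase. The path itself begins at a minimum of its own. In the calculation the same saddle point also carries a barrier of 29.9 kcal/mol above the minimum at the reactant end of the path, in electronic energy at ωB97M-V/def2-TZVP//B3LYP-D3(BJ)/def2-SVP in the gas phase.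

The level of theory is the next question, with the geometries held fixed. The barrier in electronic energy above the reactant at its lowest located minimum in the gas phase, always with the saddle point and the minima on both sides as optimised at B3LYP-D3(BJ)/def2-SVP, comes to 31.3 kcal/mol at B3LYP-D3(BJ)/def2-SVP, 31.4 kcal/mol at B3LYP-D3(BJ)/6-31G(d), 29.6 kcal/mol at PBE0-D3(BJ)/def2-SVP, 30.9 kcal/mol at ωB97X-D/def2-TZVP and 30.4 kcal/mol at ωB97M-V/def2-TZVP. The level of the geometry serves as the reference for three shifts. In the first comparison, from B3LYP-D3(BJ)/def2-SVP to B3LYP-D3(BJ)/6-31G(d)//B3LYP-D3(BJ)/def2-SVP the barrier, counted from the reactant at its lowest located minimum, moves by 0.1 kcal/mol: the two values count as about the same; both barriers are in electronic energy in the gas phase. In the second, from B3LYP-D3(BJ)/def2-SVP to PBE0-D3(BJ)/def2-SVP//B3LYP-D3(BJ)/def2-SVP the barrier, counted from the reactant at its lowest located minimum, falls by 1.7 kcal/mol; both barriers are in electronic energy in the gas phase. In the third, from B3LYP-D3(BJ)/def2-SVP to ωB97X-D/def2-TZVP//B3LYP-D3(BJ)/def2-SVP the barrier, counted from the reactant at its lowest located minimum, moves by 0.4 kcal/mol: the two values count as about the same; both barriers are in electronic energy in the gas phase.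

What remains is where the step leads. The step has a reaction energy of -30.6 kcal/mol between the minima at the two ends of the path, in electronic energy at ωB97M-V/def2-TZVP//B3LYP-D3(BJ)/def2-SVP in the gas phase. It also has a reaction energy of -31.4 kcal/mol between the minima at the two ends of the path, in electronic energy at B3LYP-D3(BJ)/def2-SVP in the gas phase.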